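For the step `COC(=O)[c:3]1c(=O)o[cH:4][cH:1][cH:5]1.CO[CH:8]=[CH2:7]>>COC(=O)[C@@:3]12C(=O)O[C@@H:4]([CH:1]=[CH:5]1)[C@H:8](OC)[CH2:7]2`, which bonds change, what barrier does the step have, and what is to be allowed for on a next step of its class? The step drawn here, read from left to right, is a Diels-Alder reaction of a 2-pyrone with an alkene. The bonds to be made are C3-C7 and C4-C8. The double bond C7-C8 of the alkene drops to a single bond. In the pyrone ring, C3-C5 and C1-C4 drop to single bonds, and C5-C1 rises to a double bond. The pyrone is a six-membered ring of five carbons and one oxygen, running C3, the lactone carbonyl carbon, the ring oxygen, C4, C1, C5. C3 bears the methyl ester group; C4 is bonded to the ring oxygen and bears one hydrogen, as do C1 and C5 each. The alkene carries a methoxy group and one hydrogen on C8, and C7 is a methylene end. New in the product is a six-membered carbocycle through C3, C7, C8, C4, C1 and C5, bridged from C3 to C4 by the lactone carbonyl carbon and the ring oxygen. C3 is now a quaternary carbon, with the ester carbon, the lactone carbonyl carbon, C5 and C7 as its neighbours, and C4 has C8 as its new neighbour in addition to the ring oxygen, C1 and its hydrogen. C3, C4 and C8 are stereocentres as drawn. Barriers from the separated molecules, in electronic energy, in the gas phase, on geometries optimised at B3LYP-D3(BJ)/def2-SVP. This step's barrier is 23.6 kcal/mol at M06-2X/def2-TZVP and 23.8 kcal/mol at ωB97M-V/def2-TZVP: it moves by +0.2 kcal/mol. Among the 180 steps of its class computed alike the median move is +0.1 kcal/mol; between -0.3 kcal/mol and +0.4 kcal/mol lie eight of ten: this step lies inside that span. A small median move, +0.1 kcal/mol: the allowance is what to mind; for a next step computed alike expect the barrier at ωB97M-V/def2-TZVP within 0.4 kcal/mol of its barrier at M06-2X/def2-TZVP plus the class's median: in the class itself that held for eight of ten or more of the steps. If nothing is added, this step's barrier at M06-2X/def2-TZVP is 0.2 kcal/mol off the one at ωB97M-V/def2-TZVP; the sum with the median, 23.7 kcal/mol, is 0.1 kcal/mol off, within the allowance. This step belongs to the 180 steps counted.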